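What barrier does the step `C[C:4](=O)[C:2](N)=O.N/[CH:5]=[CH:8]/O>>C[C:4](=O)[C@H:8](O)[C@@H:5](N)[C:2](N)=O` have in two kinds of calculation, where does it stand in its class, and what is to be allowed for on a next step of that class? What is called its class here: steps of two public data sets, computed anew, whose bonds form, break and change in order between the same elements and in the same pattern as this one's.

In `C[C:4](=O)[C:2](N)=O`, C4 is a ketone carbon: it carries a methyl group and a doubly bonded oxygen. Right next to it stands C2, an amide carbon, which carries an amino group and a doubly bonded oxygen. The C2-C4 bond is the single bond that joins these two carbonyl carbons. The partner `N/[CH:5]=[CH:8]/O` is a two-carbon alkene with one substituent at each end. C5 carries an amino group and one hydrogen, C8 carries a hydroxyl group and one hydrogen, and the two substituents stand trans across the double bond as drawn.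

Four atoms react: C2, C4, C5 and C8. Two bonds form and one breaks. C2-C5 forms, linking the amide carbon to the alkene carbon with the amino group. C4-C8 forms, linking the ketone carbon to the alkene carbon with the hydroxyl group. C2-C4 breaks, which parts the two carbonyl carbons. C8-C5 drops to a single bond. At the saddle point the reacting atoms form a ring of four atoms, C2, C4, C8 and C5.

In the product `C[C:4](=O)[C@H:8](O)[C@@H:5](N)[C:2](N)=O` the two alkene carbons stand between the two carbonyl carbons. C8 now bears the acetyl group, its hydroxyl group and its hydrogen; C5 bears the amide group, its amino group and its hydrogen; both are stereocentres as drawn.

The geometries come from B3LYP-D3(BJ)/def2-SVP; the barriers, electronic energies in the gas phase, count from the separated molecules. At B3LYP/def2-SVP this step's barrier is 32.0 kcal/mol, at B3LYP-D3(BJ)/def2-SVP 23.6 kcal/mol: a move by -8.4 kcal/mol. Of its class 189 steps are computed alike: for them that move has a median of -7.1 kcal/mol, and eight of ten lie between -8.6 kcal/mol and -5.6 kcal/mol: this step lies inside that span. For a next step of this class computed alike: add the class's median to the barrier at B3LYP/def2-SVP and allow for 1.5 kcal/mol: in eight of ten or more of these steps the sum lay that near the barrier at B3LYP-D3(BJ)/def2-SVP. This step's own sum, 24.9 kcal/mol, misses its barrier at B3LYP-D3(BJ)/def2-SVP by 1.3 kcal/mol: within the allowance; without the median added the miss is 8.4 kcal/mol; this step is one of the 189 steps counted.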